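`C[S@:2](=[O:5])[S:7][CH2:1]c1ccccc1Cl`

Note to self, on what "the barrier" means for this one. Five reacting atoms form the ring at the transition state: C1, S7, S2, O5 and H1. The reaction as drawn: `C[S@:2](=[O:5])[S:7][CH2:1]c1ccccc1Cl>>C[S:2][OH:5].Clc1ccccc1[CH:1]=[S:7]`. C1 carries H1 and the chlorinated benzene ring, S7 links C1 to S2, and S2 carries the methyl group and O5. H1-O5 forms, H1-C1 breaks and S7-S2 breaks. In the same step C1-S7 rises to a double bond and S2-O5 drops to a single bond. As drawn, from left to right, this step is a syn elimination of a thiosulfinate over five centres, giving a thiocarbonyl compound and a sulfenic acid.

So what is open? How high is the saddle point above the reactant? How far does that number move from one kind of energy to the next? And from which minimum does the count start?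

Convention, for later me: the level is ωB97M-V/def2-TZVP//B3LYP-D3(BJ)/def2-SVP in the gas phase and the energies are given in electronic energy, unless something else is named; a barrier is counted from the reactant at its lowest located minimum. Bare electronic energy goes first, and the saddle point stands at a 26.5 kcal/mol barrier above the reactant at its lowest located minimum, in electronic energy at ωB97M-V/def2-TZVP//B3LYP-D3(BJ)/def2-SVP in the gas phase. Next on the ladder comes a 22.9 kcal/mol barrier above the reactant at its lowest located minimum, in electronic energy with zero-point energy at ωB97M-V/def2-TZVP//B3LYP-D3(BJ)/def2-SVP in the gas phase. The rung after that is a 22.7 kcal/mol barrier above the reactant at its lowest located minimum, in enthalpy at ωB97M-V/def2-TZVP//B3LYP-D3(BJ)/def2-SVP in the gas phase. Free energy enters with a 22.8 kcal/mol barrier above the reactant at its lowest located minimum, in free energy (harmonic, 1 atm) at ωB97M-V/def2-TZVP//B3LYP-D3(BJ)/def2-SVP in the gas phase. Changing the treatment of the low modes brings a 22.9 kcal/mol barrier above the reactant at its lowest located minimum, in free energy (low modes after Grimme, 1 atm) at ωB97M-V/def2-TZVP//B3LYP-D3(BJ)/def2-SVP in the gas phase.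

The standard state of a free energy for dissolved species is the reference concentration of each species, given as a molarity. On that reference the saddle point carries a 22.8 kcal/mol barrier above the reactant at its lowest located minimum, in free energy (harmonic, 1 M) at ωB97M-V/def2-TZVP//B3LYP-D3(BJ)/def2-SVP in the gas phase. Its partner with the other treatment of the low modes is a 22.9 kcal/mol barrier above the reactant at its lowest located minimum, in free energy (low modes after Grimme, 1 M) at ωB97M-V/def2-TZVP//B3LYP-D3(BJ)/def2-SVP in the gas phase.

The ladder also has a form in shifts. At B3LYP-D3(BJ)/def2-SVP in the gas phase, electronic energy with zero-point energy in place of electronic energy lowers the barrier, counted from the reactant at its lowest located minimum, by 3.6 kcal/mol. At B3LYP-D3(BJ)/def2-SVP in the gas phase, free energy (harmonic, 1 atm) in place of electronic energy lowers the barrier, counted from the reactant at its lowest located minimum, by 3.7 kcal/mol.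

Now the starting point. Everything so far counts from the lowest minimum of the reactant, and the path has a minimum of its own at its reactant end. Counted from that end of the path, the saddle point has a 24.3 kcal/mol barrier above the minimum at the reactant end of the path, in electronic energy at ωB97M-V/def2-TZVP//B3LYP-D3(BJ)/def2-SVP in the gas phase.

Last, where the step leads. The step carries a reaction energy between the minima at the two ends of the path, in electronic energy at ωB97M-V/def2-TZVP//B3LYP-D3(BJ)/def2-SVP in the gas phase that comes to 15.3 kcal/mol. The calculation also has a reaction energy between the minima at the two ends of the path, in electronic energy at B3LYP-D3(BJ)/def2-SVP in the gas phase that comes to 3.3 kcal/mol.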